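How far along its path does the saddle point of this step lie, and where does that stand among the steps of its class?

Let us start at the reactant end of the path, before any bond has started to change. There we have one open chain with three carbon-carbon double bonds and no ring, and the step takes it to a bicyclic product: `C/[CH:3]=[CH:8]/CCC/[CH:2]=[CH:1]/[C:7](C(F)(F)F)=[CH2:4]>>C[C@H:3]1[CH2:4][C:7](C(F)(F)F)=[CH:1][C@@H:2]2CCC[C@@H:8]21`. The step drawn here, read from left to right, is an intramolecular Diels-Alder reaction.

Walk along the reactant from its methyl end. The methyl group sits on C3, and C3 is doubly bonded to C8. From C8 a tether of three methylene groups runs to C2. C2 is doubly bonded to C1, C1 is singly bonded to C7, and C7 is doubly bonded to C4, a methylene end. The double bonds C3-C8 and C1-C2 are both drawn trans. So the diene is the run of atoms C4, C7, C1 and C2, and the alkene that meets it is C3-C8, in the same molecule.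

Now look at what each reacting atom carries. C7, an inner atom of the diene, bears the trifluoromethyl group. C1, the other inner atom, bears one hydrogen. C4, one end of the diene, bears two hydrogens. C2, the other end, bears one hydrogen and the tether. On the alkene, C3 bears the methyl group and one hydrogen, and C8 bears the tether and one hydrogen.

Two bonds form in this step: C4-C3 and C2-C8. No bond breaks. C7-C1 rises to a double bond, while C4-C7, C1-C2 and C3-C8 each drop to a single bond.

The product has two rings that share the C2-C8 bond. The six-membered ring runs through C3, C4, C7, C1, C2 and C8. The five-membered ring holds C2, C8 and the three methylene carbons of the tether. In that product the trifluoromethyl group stands on the double bond C7-C1, C4 is a ring methylene, and C3 keeps its methyl group. C2, C3 and C8 are drawn with defined configurations. At the saddle point the ring of the reacting atoms has the cis shape.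

Energies are electronic, at B3LYP-D3(BJ)/def2-SVP in the gas phase, counted from the minimum at the reactant end of the path; how far a bond has come means the share made of its change in Wiberg bond order between the path's two ends. 21.0 kcal/mol is the barrier, -37.5 kcal/mol the reaction energy. The saddle point has C4-C3 at 2.18 Å (bond order 0.39) and C2-C8 at 2.35 Å (bond order 0.30). There the two forming bonds have come 35% of their way on the mean; in its class, 166 steps computed alike, the median is 35% and eight of ten lie between 33% and 38%: this step lies inside that span. Of these steps the half with a reaction energy of -36.3 kcal/mol or under has its saddle points at a median of 34%, the other half at 37%: in this class the bonds have come less far at the saddle points of the more downhill steps; this step is of the more downhill half. Its class beside two others computed alike, in the order of their median reaction energies; each gives that median and the median of how far the bonds have come at the saddle points: this step's class, 166 steps: -36.3 kcal/mol, 35%; a 1,3-dipolar cycloaddition of a diazo compound to an alkene, 657 steps: -23.3 kcal/mol, 34%; a [1,5]-sigmatropic shift of a silyl group around a cyclopentadiene ring, 152 steps: +1.4 kcal/mol, 51%. Eight of ten or more of the steps of this step's class keep within 3 points of its median; allow for as much on a next step of the class; less far the more downhill that next step is. At the more reliable ωB97M-V/def2-TZVP the median reaction energy for the 1,3-dipolar cycloaddition of a diazo compound to an alkene would be about -31 kcal/mol in place of -23.3 kcal/mol.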